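A: In `COc1cccc(/[N:4]=[CH:6]/[CH:2]=[CH:9]\[O:7][C:3](C)=O)c1>>COc1cccc([N:4](/[CH:6]=[CH:2]\[CH:9]=[O:7])[C:3](C)=O)c1` one bond has to form, N4-C3, and one has to break, O7-C3. The acyl carbon C3 is bonded to O7 on the left and to N4 on the right, and N4 carries the methoxyphenyl ring on both sides.

B: And the chain that runs between N4 and O7?

A: The chain has to reorganise as well. As drawn, N4-C6 drops to a single bond, C6-C2 rises to a double bond, C2-C9 drops to a single bond and C9-O7 rises to a double bond. The step drawn here, read from left to right, is a 1,5-shift of an acyl group from oxygen to nitrogen.

B: Where were these structures found?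

A: The saddle point and the minima on both sides were optimised at B3LYP-D3(BJ)/def2-SVP, and every other level here is a single point on those geometries.

B: Then the open questions. How high is the saddle point above the reactant? Does the product end below the reactant or above it? And how far does each number differ from one level to another?

A: Barriers are counted from the reactant at its lowest located minimum; unless something else is named they are given in electronic energy, in the gas phase, at B3LYP-D3(BJ)/def2-SVP. The step has a barrier in electronic energy above the reactant at its lowest located minimum at B3LYP-D3(BJ)/def2-SVP in the gas phase that comes to 12.0 kcal/mol. For the two sides, the calculation finds a reaction energy of -2.6 kcal/mol in electronic energy between the separate, relaxed molecules of the two sides at B3LYP-D3(BJ)/def2-SVP in the gas phase.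

B: Now the single points. Which one keeps the functional of the optimisation and changes the basis set?

A: That single point yields a barrier in electronic energy above the reactant at its lowest located minimum at B3LYP-D3(BJ)/def2-TZVP//B3LYP-D3(BJ)/def2-SVP in the gas phase that comes to 14.3 kcal/mol. The step carries a reaction energy of -2.2 kcal/mol in electronic energy between the separate, relaxed molecules of the two sides at B3LYP-D3(BJ)/def2-TZVP//B3LYP-D3(BJ)/def2-SVP in the gas phase. Set against B3LYP-D3(BJ)/def2-SVP, B3LYP-D3(BJ)/def2-TZVP//B3LYP-D3(BJ)/def2-SVP raises the barrier, counted from the reactant at its lowest located minimum, by 2.3 kcal/mol, both in electronic energy in the gas phase.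

B: Which level keeps the basis set of the optimisation?

A: That one brings a barrier in electronic energy above the reactant at its lowest located minimum at B3LYP/def2-SVP//B3LYP-D3(BJ)/def2-SVP in the gas phase that comes to 17.0 kcal/mol. Beside it stands a reaction energy of 2.7 kcal/mol in electronic energy between the separate, relaxed molecules of the two sides at B3LYP/def2-SVP//B3LYP-D3(BJ)/def2-SVP in the gas phase. Set against B3LYP-D3(BJ)/def2-SVP, B3LYP/def2-SVP//B3LYP-D3(BJ)/def2-SVP raises the barrier, counted from the reactant at its lowest located minimum, by 5.0 kcal/mol, both in electronic energy in the gas phase.

B: And another basis set under that same functional?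

A: This single point has a barrier in electronic energy above the reactant at its lowest located minimum at B3LYP/6-31G(d)//B3LYP-D3(BJ)/def2-SVP in the gas phase that comes to 17.8 kcal/mol. Next comes a reaction energy of 3.9 kcal/mol in electronic energy between the separate, relaxed molecules of the two sides at B3LYP/6-31G(d)//B3LYP-D3(BJ)/def2-SVP in the gas phase. Set against B3LYP-D3(BJ)/def2-SVP, B3LYP/6-31G(d)//B3LYP-D3(BJ)/def2-SVP raises the barrier, counted from the reactant at its lowest located minimum, by 5.9 kcal/mol, both in electronic energy in the gas phase.

B: Last, another functional on that basis set.

A: The step shows a barrier in electronic energy above the reactant at its lowest located minimum at M06-2X/6-31G(d)//B3LYP-D3(BJ)/def2-SVP in the gas phase that comes to 15.4 kcal/mol. With it goes a reaction energy of 0.7 kcal/mol in electronic energy between the separate, relaxed molecules of the two sides at M06-2X/6-31G(d)//B3LYP-D3(BJ)/def2-SVP in the gas phase. Set against B3LYP-D3(BJ)/def2-SVP, M06-2X/6-31G(d)//B3LYP-D3(BJ)/def2-SVP raises the barrier, counted from the reactant at its lowest located minimum, by 3.5 kcal/mol, both in electronic energy in the gas phase.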